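A forecaster working blind had the drawn structures of this step, the bonds that change, the level and the medium, and it had no number of the calculation. The step as drawn is `O=C[C@@]1(Br)C[C@H:6]2[C:2](=O)[O:8][C@@H:1]1[CH:4]=[CH:7]2>>O=[C:2]=[O:8].O=C[C@@]1(Br)C[CH:6]=[CH:7][CH:4]=[CH:1]1`. The step drawn here, read from left to right, is a retro-Diels-Alder loss of carbon dioxide from the bicyclic adduct of a 2-pyrone and an alkene.

The reactant is drawn with a six-membered carbocycle spanned by a lactone bridge. C1 bears the bridge oxygen O8, and C6 bears the carbonyl carbon C2. C4 and C7 share the one double bond of the ring. The quaternary carbon that carries the bromine and the aldehyde group stands next to C1, and a methylene links it to C6. Two bonds must break, C6-C2 and C1-O8. O8-C2 rises to a double bond in the departing molecule. In the ring, C6-C7 and C4-C1 each rise to a double bond, and C7-C4 drops to a single bond.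

The forecaster reasoned that losing a very stable small molecule and gaining a conjugated diene should release energy. It reasoned that breaking two sigma bonds in one event should still demand a barrier of the kind thermal cycloreversions need. The forecaster thought that the inductive pull of the quaternary carbon should ease the loss of oxygen at C1 (mistakenly, since such a pull destabilizes positive charge at C1 and so works against that loss) and leave the picture unchanged. For the geometry, the forecaster reasoned that C1-O8 should be the more advanced of the two breaking bonds, since it should be the weaker and more polarized one and the forming carbonyl could stabilize the developing charge. The forecaster expected C6-C2 to lag and to be the longer of the two. Both distances were expected to lie beyond a single-bond length and short of full separation. The forecaster judged that the pi reorganization should be partly complete, and that the transition state should lie centrally along the path despite the energy released.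

Energies come next. The level is ωB97M-V/def2-TZVP//B3LYP-D3(BJ)/def2-SVP in the gas phase, the energies are given in enthalpy and a barrier is counted from the minimum at the reactant end of the path, unless something else is named. For the whole step the calculation gives a -9.8 kcal/mol reaction energy in enthalpy between the minima at the two ends of the path at ωB97M-V/def2-TZVP//B3LYP-D3(BJ)/def2-SVP in the gas phase. How high is the climb on the way there? Level after level on the same structures (the saddle point and the minima on both sides, from B3LYP-D3(BJ)/def2-SVP), the barrier in enthalpy above the minimum at the reactant end of the path in the gas phase reads 28.3 kcal/mol at B3LYP-D3(BJ)/def2-SVP, 27.5 kcal/mol at B3LYP-D3(BJ)/6-31G(d), 37.0 kcal/mol at M06-2X/def2-TZVP, 36.4 kcal/mol at ωB97X-D/def2-SVP and 36.4 kcal/mol at ωB97M-V/def2-TZVP. The blind forecast of 31.0 kcal/mol for the barrier in enthalpy above the minimum at the reactant end of the path at ωB97M-V/def2-TZVP//B3LYP-D3(BJ)/def2-SVP in the gas phase turned out 5.4 kcal/mol too low.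

The geometry of the two breaking bonds is the next question. The carbon-carbon bond starts with a C6-C2 distance of 1.53 Å at the reactant end of the path and reaches a C6-C2 distance of 1.75 Å at the transition state. The forecast of 2.30 Å for C6-C2 turned out 0.55 Å too long. The carbon-oxygen bond starts with a C1-O8 distance of 1.45 Å at the reactant end of the path and reaches a C1-O8 distance of 2.20 Å at the transition state. The forecast of 2.10 Å for C1-O8 turned out 0.10 Å too short, which counts as a hit.

What remains is the look of the saddle point. The bond orders are of Wiberg's kind, in the IAO basis and the charges are IAO charges, at B3LYP-D3(BJ)/def2-SVP. Between the two breaking bonds, the bond order of C6-C2 at the transition state, 0.63, is larger than that of C1-O8, 0.26. Around the ring the structure carries C6-C7 with a bond order of 1.24 at the transition state, C4-C1 with a bond order of 1.42 and C7-C4 with a bond order of 1.46. The departing molecule has O8-C2 with a bond order of 1.46. As for the timing, along the path the bonds change in one stage. In sequence, along the path C1-O8 changes before C6-C2. Measured against the whole path, C6-C2 stands at 33% of its change in bond order at the transition state, and C1-O8 stands at 72% of its change in bond order. On average the two breaking bonds stand at 52% of their change in bond order. For the place of the saddle point on the path, the blind forecast that the transition state would be central holds: the transition state is central.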